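`CO[C:2](=[CH2:6])[O:4][CH2:8]/[CH:3]=[CH:9]/C1OCCO1>>CO[C:2]([CH2:6][C@@H:9](C1OCCO1)[CH:3]=[CH2:8])=[O:4]`

`CO[C:2](=[CH2:6])[O:4][CH2:8]/[CH:3]=[CH:9]/OC(C)C>>CO[C:2]([CH2:6][C@H:9](OC(C)C)[CH:3]=[CH2:8])=[O:4]`

One class holds both reactions shown: taken from left to right as drawn, either one is a Claisen-type [3,3]-sigmatropic rearrangement of an allyl vinyl or allyl aryl ether, sulfide or amine.

The 1,3-dioxolan-2-yl member and the isopropoxy member share one reacting core. On the left-hand side of each stands an open chain: C2 carries a methoxy group, is double-bonded to the methylene carbon C6 and singly bonded to O4; O4 is joined to C8, C8 to C3, and C3 is double-bonded to C9. On the right-hand side of each stands a methyl ester whose carbon chain ends in a vinyl group made of C3 and C8. That side has a new bond, C6-C9, and O4-C8 is gone. C2-O4 rises to a double bond and C8-C3 rises to a double bond, while C6-C2 drops to a single bond and C3-C9 drops to a single bond. The one group changed is the one on C9. In the 1,3-dioxolan-2-yl member it is a five-membered ring, attached through the carbon between its two oxygens; in the isopropoxy member it is an isopropyl group attached through oxygen. On both sides of both reactions, this group sits directly on C9, an atom whose bonds change.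

Structures are not part of the comparison: reactants and products are those optimised at B3LYP-D3(BJ)/def2-SVP for both levels; neither the kind of energy nor the medium changes: each number is an electronic reaction energy in the gas phase; for both members the reaction energy is taken between the reactant and the product, each at its lowest located minimum, right-hand side less left-hand side; lower means more negative or less positive, and a lower member is named only where the two differ by more than 1.0 kcal/mol.

At B3LYP/def2-SVP, -36.5 kcal/mol is computed as the reaction energy of the 1,3-dioxolan-2-yl member, -29.7 kcal/mol as that of the isopropoxy member; the 1,3-dioxolan-2-yl member's reaction energy is the lower of the two, by 6.8 kcal/mol.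

Taken at B3LYP-D3(BJ)/def2-SVP, the reaction energy is -38.0 kcal/mol in the 1,3-dioxolan-2-yl member's case and -30.3 kcal/mol in the isopropoxy member's, so that the 1,3-dioxolan-2-yl member lies 7.7 kcal/mol lower.

The difference, the isopropoxy member's reaction energy less the 1,3-dioxolan-2-yl member's, is itself a reaction energy: that of a formal exchange, the isopropoxy member's reaction run forwards and the 1,3-dioxolan-2-yl member's run backwards.

The shifts from B3LYP/def2-SVP to B3LYP-D3(BJ)/def2-SVP are -1.5 kcal/mol (the 1,3-dioxolan-2-yl member) and -0.6 kcal/mol (the isopropoxy member); the difference was +6.8 kcal/mol and becomes +7.7 kcal/mol: a change of 0.9 kcal/mol.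

For 1,479 pairs from 1,517 reactions of the class, one reaction energy shifts by 1.5 kcal/mol and a pair's difference by 0.7 kcal/mol (median sizes); in eight pairs out of ten the difference changes by 1.5 kcal/mol at most; of 1,088 pairs with a lower member at B3LYP/def2-SVP, that member is still the lower at B3LYP-D3(BJ)/def2-SVP in 931, the other one in 5, and the call is too close in 152; this pair is part of that count.

Given a further pair from this class, no correction is applied: the difference at B3LYP/def2-SVP is taken over at B3LYP-D3(BJ)/def2-SVP, and eight times out of ten that misses by 1.5 kcal/mol or less; in 931 of the 1,088 ranked pairs the lower member stays the same; single reaction energies are shifted at least twice as much, 1.5 kcal/mol against 0.7 kcal/mol in the median; the counts compare one setting with the other and give no verdict on either level.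

This pair: a change of 0.9 kcal/mol in the difference, within the 1.5 kcal/mol that covers eight pairs in ten; at B3LYP/def2-SVP as at B3LYP-D3(BJ)/def2-SVP, the lower reaction energy belongs to the 1,3-dioxolan-2-yl member.

How often such an estimate holds was counted on some computed cases of the class; for further cases it may hold less often.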